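What has to be known about `c1coc(CN(c2cc(C)n[c:6]([Cl:4])n2)CCCNc2c3ccc(Cl)cc3ncc2)c1.c1c[c:8]([O-:3])ccc1>>[c:6]1(nc(cc(n1)N(Cc1ccco1)CCCNc1ccnc2c1ccc(Cl)c2)C)[O:3][c:8]1ccccc1.[Cl-:4]`? The forecaster thought first of C6 and reasoned that both neighbouring ring nitrogens would pull electron density from it. It expected those nitrogens to carry the incoming negative charge. The step is an attack of an anionic nucleophile at a halogen-bearing aromatic carbon. In the drawing, C6-O3 forms and C6-Cl4 breaks, O3 bears the formal negative charge in the phenoxide, and O3 is bonded to both C6 and C8 in the product.

Is C6 an easy target, though? The forecaster reasoned that the amino group and the methyl group would make the ring less eager to accept an anion. How high, then, should the barrier be? The forecaster judged phenoxide a moderately strong nucleophile and chloride a good leaving group. It expected the phenoxide to bind strongly to the substrate through the amine hydrogen of the side chain. It reasoned that the flexible chain would have to give up part of that binding to reach C6, and that this reorganisation would add to the intrinsic barrier.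

And how far should each bond have changed at the saddle point? The forecaster reasoned that the ring would accept charge before chloride left, and that C6-Cl4 should be stretched only in part. It expected C6-O3 to be clearly longer than a finished bond.

What does the calculation say to each of these? The zero is the two partners' complex, in gas-phase free energy (298 K, 1 atm, low modes treated after Grimme). A neural network potential named OrbMol v2 provided both energies and geometries. The step carries a 15.1 kcal/mol barrier. The blind guess of 18.0 kcal/mol for the barrier was 2.9 kcal/mol too high. What of the energy of the whole step? The calculation gives a reaction energy of -21.5 kcal/mol, between the two end minima, where the products lie together as one complex. The barrier counts from one arrangement and conformer of the partners, and a lower one is not ruled out.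

Next, the bonds. Bond orders (Wiberg) and charges come from GFN2-xTB. How much bonding does each bond carry at the transition state? The transition state has a bond order of 0.44 for C6-O3 at the saddle, a bond order of 0.89 for C6-Cl4 and a bond order of 1.22 for C8-O3.

What remains is the lengths. For the forming bond, the computed structures have C6-O3 measuring 1.36 Å at the path's product end, beside C6-O3 measuring 1.82 Å at the transition state. The guess of 1.88 Å for C6-O3 ended up 0.06 Å too long. For the bond that breaks, the structures show C6-Cl4 at 1.75 Å at the reactant end of the path, beside C6-Cl4 at 1.79 Å in the transition structure. The guess of 2.08 Å for C6-Cl4 ended up 0.29 Å too long. The potential aims to copy ωB97M-V with def2-TZVPD. To agree with DFT on steps of this kind, the energy of the saddle point was lowered by three tenths of a kcal/mol.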